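`CC(C)(C)O/[CH:2]=[CH:9]/[CH2:6][O:8][CH:5]=[CH2:4]`

Six atoms make up the ring in which the bonds change: C2, C9, C6, O8, C5 and C4, and at the transition state this ring has a boat shape. In the starting material, `CC(C)(C)O/[CH:2]=[CH:9]/[CH2:6][O:8][CH:5]=[CH2:4]`, all six belong to one open chain. Sketch that chain from the left. A tert-butoxy group sits on C2 through its oxygen, and C2 is double-bonded to C9. C9 is joined to the methylene carbon C6, and C6 is bonded to the ether oxygen O8. O8 is bonded to C5, which is double-bonded to the methylene end C4. Apart from that tert-butoxy group, the six atoms carry only hydrogens: one each on C2, C9 and C5, two each on C6 and C4.

Now the change itself, all in the same step. C4-C2 forms, and O8-C6 breaks. The chain is thus joined at one place and opened at another. C5-O8 rises to a double bond, and so does C6-C9. C4-C5 drops to a single bond, and so does C9-C2.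

The product is `[CH2:6]=[CH:9][C@@H:2]([CH2:4][CH:5]=[O:8])OC(C)(C)C`, an aldehyde. C5 is now the aldehyde carbon, with O8 as its oxygen, and C4 is the methylene carbon between C5 and C2. C9 and C6 make up a vinyl group on C2, with C6 as its methylene end. The tert-butoxy group remains on C2. That carbon now bears four different groups: the hydrogen, the tert-butoxy group, the vinyl group and the chain through C4 to the aldehyde, and the product is drawn with a defined configuration there.

As drawn, this reaction is a Claisen-type [3,3]-sigmatropic rearrangement of an allyl vinyl or allyl aryl ether, sulfide or amine; a card of that class is counted over 54 such reactions that we have computed ourselves, each with a path that joins its two ends; all of them are computed here along the path that passes through a boat-shaped saddle point, start from a 6-substituted allyl vinyl ether, and vary in the (E) group on the end carbon of the allyl part. A barrier counts from the minimum at the reactant end of the path; all energies are electronic, at ωB97M-V/def2-TZVP//B3LYP-D3(BJ)/def2-SVP in the gas phase. Eight of ten barriers of the card lie between 35.6 kcal/mol and 38.0 kcal/mol; the median is 37.1 kcal/mol. With each member left out in turn, the median of the others misses its barrier by 0.7 kcal/mol on the mean and comes within two kcal/mol for 93% of them. This reaction's own estimate, made without it, is 37.1 kcal/mol. The barrier from the calculation itself is 34.6 kcal/mol. Among the card's barriers this one lies under the lower end of the span that holds eight of ten. The estimate missed by 2.5 kcal/mol, too high; that is larger than the card's mean error of 0.7 kcal/mol. At the saddle point, for C4-C2 the card's middle eight tenths run from 2.40 Å to 2.48 Å, the card's estimate is 2.45 Å, the calculated length 2.51 Å; for O8-C6 the card's middle eight tenths run from 1.98 Å to 2.08 Å, the card's estimate is 2.03 Å, the calculated length 2.12 Å. The saddle point is central, judged by how far the bond changes have come.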